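How high is the barrier of this step, and how long are the two changing bonds at its transition state: `[CH2:2]=[CH:6][C:1](C)(C)[O:3][c:9]1[cH:8][c:7](NC(c2ccc3c([nH]nc3)c2)=O)ccc1Cl>>[C:7]1(=CC=C(Cl)[C:9]([C@H:8]1[CH2:2][CH:6]=[C:1](C)C)=[O:3])NC(c1ccc2cn[nH]c2c1)=O`?

Let us take it slowly, and begin with someone who sees only the structures. The forecaster reasoned that the ring would pay for this step because it would lose its aromatic character with the new bond to C8.

What happens here is a Claisen rearrangement of an allyl aryl ether.

Now read the drawing with me. In the reactant, O3 joins the ring carbon C9 to C1, and C1 bears two methyl groups and a vinyl group made of C6 and C2. The ring carbon C8 lies between C9 and C7, C7 bears the amide nitrogen, and a chlorine stands on the other ring carbon next to C9. In the product, C2 is bonded to C8, and O3 is a carbonyl oxygen on C9. So C1-O3 breaks and C2-C8 forms. C2-C6 turns into a single bond, and C6-C1 rises to a double bond.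

Back to the forecaster, who turned to the methyl groups. The forecaster reasoned that a tertiary C1 would carry positive charge and radical character well as C1-O3 stretched. It expected a dissociative, polarized transition state made of an aryloxy-like fragment and a dimethylallyl-like fragment. The forecaster judged that bond breaking would run well ahead of bond making. It reasoned that this would lower the barrier. The amide nitrogen should help slightly through enamide conjugation with the developing dienone. The chlorine should also help a little by making the aryloxy fragment a better leaving group. The forecaster inferred one figure for the barrier from these effects. It expected a stretched C1-O3 and a long C2-C8 at the saddle point.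

Now for the calculation. OrbMol v2 (a neural network potential) supplied both geometries and energies. The measure is gas-phase electronic energy, from the minimum on the reactant side, unless said otherwise.

For this step the calculation shows a barrier of 31.8 kcal/mol. The blind forecast of 30.0 kcal/mol for the barrier came out 1.8 kcal/mol too low. The two sides of the step differ by a reaction energy of 7.4 kcal/mol, from one end of the path to the other. One initial conformer underlies the barrier.

Next, look at the bonds themselves. GFN2-xTB gave the bond orders, of Wiberg's kind. The saddle point has a C2-C8 bond order of 0.32 at the saddle and a C1-O3 bond order of 0.24. Around the ring, it has a C9-C8 bond order of 1.18, a C8-C7 bond order of 1.25 and an O3-C9 bond order of 1.47. In the chain, it has a C6-C1 bond order of 1.41 and a C2-C6 bond order of 1.49.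

Lengths come last, one bond at a time. For the breaking bond, the calculation shows a C1-O3 length of 1.46 Å in the path's first minimum and C1-O3 measuring 2.17 Å in the transition structure. The guess of 2.25 Å for C1-O3 lay 0.08 Å too long. For the forming bond, it places C2-C8 measuring 1.57 Å at the product end of the path and C2-C8 measuring 2.19 Å at the transition state. The forecast of 2.45 Å for C2-C8 was 0.26 Å too long. The potential was built to copy ωB97M-V with def2-TZVPD. A correction fitted to DFT on related steps lowered the energy of the saddle point by three tenths of a kcal/mol.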